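In `c1ccc(/[CH:9]=[CH:6]\[CH:1]=[CH:8]/[CH:4]=[CH2:3])cc1` a chain of six carbon atoms runs from C9 to C3. C9 carries the phenyl ring and one hydrogen; C3 is an unsubstituted methylene end. Between them stand C6, C1, C8 and C4, each with one hydrogen. Three double bonds are drawn along the chain, at C6-C9, C8-C1 and C3-C4.

What must happen to reach `c1ccc([C@@H:9]2[CH2:3][CH:4]=[CH:8][CH:1]=[CH:6]2)cc1`? The two chain ends are joined: C3-C9 forms, so a six-membered ring closes. C3-C4 drops to a single bond, and so do C8-C1 and C6-C9. C4-C8 rises to a double bond, as does C1-C6. C9 ends with four single bonds, still holding the phenyl ring, next to the ring methylene C3.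

How are the energies of this step counted? The saddle point and the minima on both sides were optimised at B3LYP-D3(BJ)/def2-SVP, and the other levels are single points on those geometries. Throughout, energies are given in electronic energy at B3LYP-D3(BJ)/def2-SVP in the gas phase, unless something else is named, and a barrier is counted from the reactant at its lowest located minimum.

How does the barrier respond when M06-2X takes the place of the geometry's own level? The calculation gives a clear reply: in electronic energy in the gas phase, the change from B3LYP-D3(BJ)/def2-SVP to M06-2X/def2-SVP//B3LYP-D3(BJ)/def2-SVP raises the barrier, counted from the reactant at its lowest located minimum, by 1.7 kcal/mol.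

What does the range-separated level with the same basis set do? Here, in electronic energy in the gas phase, the change from B3LYP-D3(BJ)/def2-SVP to ωB97X-D/def2-SVP//B3LYP-D3(BJ)/def2-SVP raises the barrier, counted from the reactant at its lowest located minimum, by 1.3 kcal/mol.

And the level with the triple-zeta basis set? According to the calculation, in electronic energy in the gas phase, the change from B3LYP-D3(BJ)/def2-SVP to PBE0-D3(BJ)/def2-TZVP//B3LYP-D3(BJ)/def2-SVP moves the barrier, counted from the reactant at its lowest located minimum, by 0.5 kcal/mol, which counts as about the same.

How high, then, is the climb itself at each level? The starting value found by the calculation is a barrier of 30.8 kcal/mol in electronic energy above the reactant at its lowest located minimum at B3LYP-D3(BJ)/def2-SVP in the gas phase. For the next level the calculation gives a barrier of 32.5 kcal/mol in electronic energy above the reactant at its lowest located minimum at M06-2X/def2-SVP//B3LYP-D3(BJ)/def2-SVP in the gas phase. Then comes a barrier of 32.1 kcal/mol in electronic energy above the reactant at its lowest located minimum at ωB97X-D/def2-SVP//B3LYP-D3(BJ)/def2-SVP in the gas phase. The remaining level yields a barrier of 30.3 kcal/mol in electronic energy above the reactant at its lowest located minimum at PBE0-D3(BJ)/def2-TZVP//B3LYP-D3(BJ)/def2-SVP in the gas phase.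

What does the ring closure give back in energy? The calculation gives a -13.0 kcal/mol reaction energy in electronic energy between the separate, relaxed molecules of the two sides at B3LYP-D3(BJ)/def2-SVP in the gas phase. The same quantity comes out as a -17.6 kcal/mol reaction energy in electronic energy between the separate, relaxed molecules of the two sides at M06-2X/def2-SVP//B3LYP-D3(BJ)/def2-SVP in the gas phase. Next stands a -19.7 kcal/mol reaction energy in electronic energy between the separate, relaxed molecules of the two sides at ωB97X-D/def2-SVP//B3LYP-D3(BJ)/def2-SVP in the gas phase. The calculation closes the series with a -16.1 kcal/mol reaction energy in electronic energy between the separate, relaxed molecules of the two sides at PBE0-D3(BJ)/def2-TZVP//B3LYP-D3(BJ)/def2-SVP in the gas phase.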